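Student: When somebody quotes the barrier of this cycloaddition, which number do they mean?

Tutor: Look at the structures before any number. The diene is `C[C:2]1=[CH:3][CH:5]=[CH:6]C1`, a five-membered ring that carries a methyl group on C2, one end of the diene; the other end, C6, bears only hydrogen. Its partner is the aldehyde `FC(F)(F)[CH:9]=[O:7]`, with a trifluoromethyl group on the carbonyl carbon C9. In the product `C[C@@:2]12C[C@@H:6]([CH:5]=[CH:3]1)[O:7][C@H:9]2C(F)(F)F` the bond C2-C9 forms and the bond C6-O7 forms. The reacting atoms make a ring of six atoms at the endo transition state.

The forecaster reasoned that the trifluoromethyl group should make C9 a good acceptor for the methyl-bearing diene. It reasoned that the methyl group on C2 would steady positive charge growing there, and that this should bring the barrier down somewhat, but it probably misplaced that charge, which would grow mainly on C3 and C6 as C2 bonds to C9. The forecaster thought that a cyclic diene, with its ends already close, would pay little to reach the saddle point. For the reaction energy it expected a release from trading pi bonds for sigma bonds, and it expected the strong carbonyl pi bond and the bicyclic frame to reduce that release.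

One convention comes before the energies: barriers are counted from the separated molecules; unless something else is named they are given in electronic energy, in the gas phase, at ωB97M-V/def2-TZVP//B3LYP-D3(BJ)/def2-SVP. For this saddle point the calculation gives a 10.5 kcal/mol barrier in electronic energy above the separated molecules at ωB97M-V/def2-TZVP//B3LYP-D3(BJ)/def2-SVP in the gas phase. The blind forecast of 19.0 kcal/mol for the barrier in electronic energy above the separated molecules at ωB97M-V/def2-TZVP//B3LYP-D3(BJ)/def2-SVP in the gas phase came out 8.5 kcal/mol too high. On the energy of the whole step, the blind forecast of -16.0 kcal/mol for the reaction energy in electronic energy between the separate, relaxed molecules of the two sides at ωB97M-V/def2-TZVP//B3LYP-D3(BJ)/def2-SVP in the gas phase came out 3.9 kcal/mol too high.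

Now change the kind of energy. Zero-point energy is the vibrational energy that a molecule keeps even in its lowest vibrational state. With that term included, going from electronic energy to electronic energy with zero-point energy at B3LYP-D3(BJ)/def2-SVP in the gas phase raises the barrier, counted from the separated molecules, by 2.3 kcal/mol. Next in line is the enthalpy: going from electronic energy to enthalpy at B3LYP-D3(BJ)/def2-SVP in the gas phase raises the barrier, counted from the separated molecules, by 1.2 kcal/mol. In free energy the same saddle point stands as a 26.7 kcal/mol barrier in free energy (harmonic, 1 atm) above the separated molecules at ωB97M-V/def2-TZVP//B3LYP-D3(BJ)/def2-SVP in the gas phase. Treating the low modes after Grimme yields a 26.9 kcal/mol barrier in free energy (low modes after Grimme, 1 atm) above the separated molecules at ωB97M-V/def2-TZVP//B3LYP-D3(BJ)/def2-SVP in the gas phase. With the harmonic treatment at the other standard state one finds a 24.8 kcal/mol barrier in free energy (harmonic, 1 M) above the separated molecules at ωB97M-V/def2-TZVP//B3LYP-D3(BJ)/def2-SVP in the gas phase.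

Last, the starting point of the count. The two partners form a complex on their way to reaction, and from it the climb is a 15.8 kcal/mol barrier in electronic energy above the complex of the two partners at ωB97M-V/def2-TZVP//B3LYP-D3(BJ)/def2-SVP in the gas phase.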